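`[CH:6]#[N+:4][NH-:9].FC(F)(F)/[N:1]=[CH:7]/c1ccccc1`

C6-N1 and N9-C7 are the two bonds you have to make in `[CH:6]#[N+:4][NH-:9].FC(F)(F)/[N:1]=[CH:7]/c1ccccc1>>FC(F)(F)[N:1]1[CH:6]=[N:4][NH:9][C@@H:7]1c1ccccc1`, and no bond is drawn as broken. The step drawn here, read from left to right, is a 1,3-dipolar cycloaddition of a nitrile imine to an imine.

Take the left-hand molecule, `[CH:6]#[N+:4][NH-:9]`, atom by atom. What do you find at its carbon end? C6 bears one hydrogen and is joined to N4 by a triple bond. N4 carries the formal positive charge. Its other neighbour, N9, carries one hydrogen and the formal negative charge.

Now turn to the partner, `FC(F)(F)/[N:1]=[CH:7]/c1ccccc1`. Its double bond joins N1 to C7. N1 bears a trifluoromethyl group, and C7 bears one hydrogen and a phenyl ring.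

What becomes of the bonds already there? C6-N4, triple on the left, is drawn double in the product, `FC(F)(F)[N:1]1[CH:6]=[N:4][NH:9][C@@H:7]1c1ccccc1`. N1-C7 drops to a single bond. N1, C6, N4, N9 and C7 now make up a five-membered ring, and the formal charges on N4 and N9 are gone from the drawing.

And what do you see at the two atoms of the old double bond? N1 has three single bonds, to the trifluoromethyl carbon, to C6 and to C7. C7 is drawn as a stereocentre, with its four different neighbours: N1, N9, the phenyl ring and its hydrogen.

Every structure stays as optimised in the gas phase; a solvent model changes the energy alone; a barrier is counted from the separated molecules; the barriers told here are electronic energies, all at B3LYP-D3(BJ)/def2-SVP. From a conductor-like polarizable continuum model of acetonitrile to the SMD (solvation model based on density) continuum model of acetonitrile this step's barrier goes from 4.9 kcal/mol to 3.7 kcal/mol; the shift with the change of model is -1.2 kcal/mol. Across the 38 steps counted in this class, the barrier shifts by a median of -0.9 kcal/mol, in eight of ten steps by -1.5 kcal/mol to -0.3 kcal/mol; this step, itself counted, lies within that span. For a further step that belongs to this class, the barrier in the SMD model of acetonitrile is estimated as the one in the conductor-like model of acetonitrile less 0.9 kcal/mol, plus or minus 0.6 kcal/mol (so far does the span reach from its median); what the margin covers is the shift's spread among the counted steps, not a model's error; at 0.6 kcal/mol the margin is over half of the median's 0.9 kcal/mol: the rule says which way the barrier shifts rather than how far. This step's barrier by the rule is 4.9 kcal/mol less 0.9 kcal/mol, which is 4.0 kcal/mol; in the SMD model of acetonitrile the calculation finds 3.7 kcal/mol; the gap, 0.3 kcal/mol, lies inside the margin; without the 0.9 kcal/mol of the rule the gap is 1.2 kcal/mol.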